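`Br[C:5](/[CH:9]=[CH:7]/CCC[CH:8]=[CH2:1])=[CH2:2]`

A bromine atom sits on C5, which is double-bonded to the methylene end C2 and singly bonded to C9. C9 is double-bonded to C7, and C7 bears a chain of three methylene groups that ends at C8. C8 is double-bonded to C1, a second methylene end. The step as drawn is `Br[C:5](/[CH:9]=[CH:7]/CCC[CH:8]=[CH2:1])=[CH2:2]>>Br[C:5]1=[CH:9][C@@H:7]2CCC[C@@H:8]2[CH2:1][CH2:2]1`. Two bonds form, C7-C8 and C2-C1. C9-C5 rises to a double bond, and C7-C9, C5-C2 and C8-C1 each drop to a single bond. The product holds a six-membered ring fused to a five-membered ring.

The step drawn here, read from left to right, is an intramolecular Diels-Alder reaction.

What should happen, judging from the structures alone? The forecaster expected both new bonds to form in a single event, with one transition state and no intermediate. It reasoned that the tether should hold C7 and C8 close, so C7-C8 should change before C2-C1. C2-C1 was thought to close with a delay. The forecaster judged that neither component was activated, so the barrier should resemble that of a simple diene adding to a simple alkene. Bending the short tether should cost something, and holding the bromodiene in a reactive posture should give some help. The forecaster reasoned that two pi bonds would become two sigma bonds, and it concluded that the transition state should be central.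

How are energies and bond orders counted? Unless something else is named, barriers are counted from the minimum at the reactant end of the path and given in electronic energy, in the gas phase, at B3LYP-D3(BJ)/def2-SVP. The bond orders are of Wiberg's kind, in the IAO basis and the charges are IAO charges.

The atoms to look at are C7, C8, C2 and C1: once 1% of the stretch of the path in which the bonds change lies behind, the electronic energy at B3LYP-D3(BJ)/def2-SVP in the gas phase has come to 8.4 kcal/mol above the minimum at the reactant end of the path; C7-C8 measures 2.72 Å (bond order 0.05), C2-C1 measures 2.67 Å (0.07).

Where does the transition state lie? The transition state comes at 44% of the stretch of the path in which the bonds change. The blind forecast that the transition state would be central does not hold: early or late is judged here by the bond orders: on average the two forming bonds have come 36% of their way at the transition state (early under 40%, late over 60%), which makes it early; the place on the way, in per cent of the stretch, is a second measure.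

How high is the barrier? The calculation gives a barrier of 23.9 kcal/mol in electronic energy above the minimum at the reactant end of the path at ωB97M-V/def2-TZVP//B3LYP-D3(BJ)/def2-SVP in the gas phase. Beside it stands a barrier of 18.8 kcal/mol in electronic energy above the minimum at the reactant end of the path at B3LYP-D3(BJ)/def2-SVP in the gas phase. The blind forecast of 24.0 kcal/mol for the barrier in electronic energy above the minimum at the reactant end of the path at B3LYP-D3(BJ)/def2-SVP in the gas phase was 5.2 kcal/mol too high.

Do the two bonds change together or one after the other? C7-C8 has made half of its change by 56% of the stretch of the path in which the bonds change, and C2-C1 has made half of its change by 49% of that stretch. The blind forecast that C7-C8 would change before C2-C1 along the path has the numbers leaning against it: they put C2-C1 ahead, though not by enough on every measure for a firm call. On the form of the path, the forecast that the path would run in one stage holds: along the path the bonds change in one stage.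

Then the same atoms, C7, C8, C2 and C1: once 77% of the stretch of the path in which the bonds change lies behind, the electronic energy at B3LYP-D3(BJ)/def2-SVP in the gas phase has come to 2.1 kcal/mol below the minimum at the reactant end of the path; C7-C8 measures 2.02 Å (bond order 0.75), C2-C1 measures 1.77 Å (0.88).

At 77% of that stretch the path is not yet at its end: the energy there lies 37.2 kcal/mol above the minimum at the product end of the path. The step comes out with a reaction energy of -39.3 kcal/mol in electronic energy between the minima at the two ends of the path at B3LYP-D3(BJ)/def2-SVP in the gas phase.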